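I begin with the ring in which the bonds change, and I read it off the reaction as drawn: `N#C[CH2:4][C@H:2](C(F)(F)F)[O:5][CH:9]=[O:3]>>N#C/[CH:4]=[CH:2]/C(F)(F)F.[O:5]=[CH:9][OH:3]`. Six atoms make that ring: H4, O3, C9, O5, C2 and C4, and from C4 back to H4. The cyano group stands on C4. C2 carries the trifluoromethyl group and O5, the ester oxygen that links to C9. O3 is the carbonyl oxygen on C9. Now the changes, bond by bond. H4-O3 forms. H4-C4 breaks. C2-O5 breaks. C4-C2 rises to a double bond. O5-C9 rises to a double bond. C9-O3 drops to a single bond. Two products come out of the ring: `N#C/C=C/C(F)(F)F` and `O=CO`. As drawn, from left to right, this step is an ester pyrolysis (syn elimination of an acid from a carboxylic or carbonic ester).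

That much I can read from the drawing. A height I cannot read from it. How high is the saddle point above the start? Which number do I call the barrier, when one saddle point can be quoted in several ways? Does that number shift with the method on the same geometries? Does it shift with a continuum around the molecule? Where does the path end relative to its start? I take these in order.

I need a convention now: unless the sentence names something else, read every energy as electronic energy at ωB97M-V/def2-TZVP on geometries from B3LYP-D3(BJ)/def2-SVP in the gas phase and every barrier as measured from the reactant at its lowest located minimum. My reference number for this saddle point is a 48.8 kcal/mol barrier at ωB97M-V/def2-TZVP//B3LYP-D3(BJ)/def2-SVP in the gas phase, in electronic energy, above the reactant at its lowest located minimum.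

Next I keep the geometries and change the energy method. Side by side, the barrier in electronic energy above the reactant at its lowest located minimum in the gas phase, always with the saddle point and the minima on both sides as optimised at B3LYP-D3(BJ)/def2-SVP, comes to 44.7 kcal/mol at B3LYP-D3(BJ)/def2-SVP, 45.2 kcal/mol at B3LYP-D3(BJ)/def2-TZVP, 49.8 kcal/mol at M06-2X/def2-TZVP and 48.8 kcal/mol at ωB97M-V/def2-TZVP. I compare against the method that made the geometries. Going from B3LYP-D3(BJ)/def2-SVP to B3LYP-D3(BJ)/def2-TZVP//B3LYP-D3(BJ)/def2-SVP, in electronic energy in the gas phase, moves the barrier, counted from the reactant at its lowest located minimum, by 0.5 kcal/mol: the two values count as about the same. I commit to the second comparison. going from B3LYP-D3(BJ)/def2-SVP to M06-2X/def2-TZVP//B3LYP-D3(BJ)/def2-SVP, in electronic energy in the gas phase, raises the barrier, counted from the reactant at its lowest located minimum, by 5.1 kcal/mol.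

Last I put a continuum around the molecule. The first solvent comes in two models. At B3LYP-D3(BJ)/def2-SVP, in electronic energy, a conductor-like polarizable continuum model of acetonitrile in place of the gas phase lowers the barrier, counted from the reactant at its lowest located minimum, by 1.2 kcal/mol. I switch model. At B3LYP-D3(BJ)/def2-SVP, in electronic energy, the SMD (solvation model based on density) continuum model of acetonitrile in place of the gas phase moves the barrier, counted from the reactant at its lowest located minimum, by 0.8 kcal/mol: the two values count as about the same. I switch solvent and go through both models again. At B3LYP-D3(BJ)/def2-SVP, in electronic energy, a conductor-like polarizable continuum model of toluene in place of the gas phase moves the barrier, counted from the reactant at its lowest located minimum, by 0.7 kcal/mol: the two values count as about the same. One model remains. At B3LYP-D3(BJ)/def2-SVP, in electronic energy, the SMD (solvation model based on density) continuum model of toluene in place of the gas phase moves the barrier, counted from the reactant at its lowest located minimum, by 0.4 kcal/mol: the two values count as about the same.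

One question is left: where does the step lead? The path shows a reaction energy of 9.8 kcal/mol at B3LYP-D3(BJ)/def2-SVP in the gas phase, in electronic energy, between the minima at the two ends of the path. The step ends with a reaction energy of 10.9 kcal/mol at ωB97M-V/def2-TZVP//B3LYP-D3(BJ)/def2-SVP in the gas phase, in electronic energy, between the minima at the two ends of the path.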